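`CC[N:8]=[N+:5]=[N-:1].c1ccc(C[C:6]#[CH:9])nc1>>CC[n:8]1[n:5][n:1][cH:9][c:6]1Cc1ccccn1`

`CC[N:8]=[N+:5]=[N-:1].FC(F)(F)C[C:6]#[CH:9]>>CC[n:8]1[n:5][n:1][cH:9][c:6]1CC(F)(F)F`

Read from left to right, both reactions drawn here are of one class: each is a 1,3-dipolar cycloaddition of an azide to an alkyne.

Common to the 2-pyridyl member and the trifluoromethyl member is the azide, ethyl azide, whose chain of three nitrogens runs N8, N5, N1, with the ethyl group on N8 and N1 at the free end. Common too is the reacting part of the partner, a terminal alkyne whose triple bond joins C6 to C9; C9 carries a hydrogen and C6 carries a methylene group. In both reactions two bonds form, N8-C6 and N1-C9, and no bond breaks: N5-N1 and C6-C9 remain as bonds of the new ring. The one change lies on that methylene group. In the 2-pyridyl member it bears a pyridine ring, attached through the ring carbon next to the pyridine nitrogen; in the trifluoromethyl member it bears a trifluoromethyl group. Either group is separated by the methylene carbon from C6, which gains a bond. Each product is a triazole with five ring atoms, N8, N5, N1, C9 and C6, the ethyl group on N8, the hydrogen on C9, and on C6 the methylene group with the pyridine ring or the trifluoromethyl group.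

Either member's barrier starts from the separated molecules; at 1.0 kcal/mol or less a gap counts as too close to call; both levels use one set of geometries, optimised at B3LYP-D3(BJ)/def2-SVP; the numbers compared are electronic energies in the gas phase. At B3LYP-D3(BJ)/def2-SVP, the 2-pyridyl member has a barrier of 10.9 kcal/mol and the trifluoromethyl member one of 13.3 kcal/mol, a gap of 2.4 kcal/mol with the 2-pyridyl member as the lower. At B3LYP-D3(BJ)/def2-TZVP the barrier is 15.5 kcal/mol for the 2-pyridyl member and 17.2 kcal/mol for the trifluoromethyl member; the 2-pyridyl member's is the lower by 1.7 kcal/mol. Between B3LYP-D3(BJ)/def2-SVP and B3LYP-D3(BJ)/def2-TZVP the two barriers move by +4.6 kcal/mol (the 2-pyridyl member) and +3.9 kcal/mol (the trifluoromethyl member): the gap (the trifluoromethyl member's barrier less the 2-pyridyl member's) goes from +2.4 kcal/mol to +1.7 kcal/mol and so moves by 0.7 kcal/mol. Among 697 counted pairs that 504 reactions of the class form, the median size of a barrier's move is 3.9 kcal/mol, that of a gap's move 0.3 kcal/mol; 0.7 kcal/mol or less is the move of eight gaps in ten; taken over the 370 pairs whose gap is called at B3LYP-D3(BJ)/def2-SVP: the same order at B3LYP-D3(BJ)/def2-TZVP in 296, the other order in 1, too close to call in 73; this pair is among those counted. For a further pair of this class, the gap at B3LYP-D3(BJ)/def2-TZVP is usually found within 0.7 kcal/mol of the gap at B3LYP-D3(BJ)/def2-SVP; against a gap's 0.3 kcal/mol, a barrier's own median move is 3.9 kcal/mol: twice as much or more; none of these numbers says how accurate either level is. Worked on this pair: a move of 0.7 kcal/mol, within the allowance of 0.7 kcal/mol; the 2-pyridyl member has the lower barrier at B3LYP-D3(BJ)/def2-SVP and at B3LYP-D3(BJ)/def2-TZVP alike: the order holds.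

How often such an estimate holds was counted on some computed cases of the class; for further cases it may hold less often.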